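The ring of `COC(=O)[c:5]1c(=O)o[cH:4][cH:1][cH:2]1` has six members, one of them an oxygen atom. C5 carries the methyl ester group and is bonded to the ring's carbonyl carbon, so two carbonyl groups stand next to it, one outside the ring and one inside. C4 carries a hydrogen and is bonded to the ring oxygen. C1 and C2, each with a hydrogen, link C4 back to C5. The other partner, `C/[CH:6]=[CH:7]/[N+](=O)[O-]`, has a double bond between C6 and C7: C6 carries the methyl group and C7 the nitro group.

The step as drawn is `COC(=O)[c:5]1c(=O)o[cH:4][cH:1][cH:2]1.C/[CH:6]=[CH:7]/[N+](=O)[O-]>>COC(=O)[C@@:5]12C(=O)O[C@@H:4]([CH:1]=[CH:2]1)[C@H:7]([N+](=O)[O-])[C@H:6]2C`. The step drawn here, read from left to right, is a Diels-Alder reaction of a 2-pyrone with an alkene.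

Two bonds form. C5-C6 joins the ring carbon that bears the ester group to the alkene carbon that bears the methyl group, and C4-C7 joins the ring carbon that bears the oxygen to the alkene carbon that bears the nitro group. In the product as drawn, C4 and C5 are linked by three bridges of two atoms each: C1 and C2, then the ring oxygen and the carbonyl carbon, then C6 and C7. The ester group stays on C5, the methyl group on C6 and the nitro group on C7. Within the drawn ring, C5-C2 and C1-C4 drop to a single bond and C2-C1 rises to a double bond. C6-C7 drops to a single bond as well.

Following these atoms along the path takes energies and bond orders. Unless something else is named, an energy here is an electronic energy at B3LYP-D3(BJ)/def2-SVP in the gas phase, and a barrier is counted from the complex of the two partners. By bond order is meant the Wiberg bond order in the IAO basis, by charge the IAO charge.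

The atoms to look at are C5 and C6, and C4 and C7. 1% into the stretch of the path in which the bonds change, the electronic energy at B3LYP-D3(BJ)/def2-SVP in the gas phase stands at 11.3 kcal/mol above the complex of the two partners; C5-C6 is 2.67 Å long (bond order 0.05), C4-C7 is 2.69 Å long (0.05).

Where on this stretch does the transition state lie? The transition state lies at 49% of the stretch of the path in which the bonds change.

How high does it stand? The calculation gives a barrier of 24.8 kcal/mol in electronic energy above the complex of the two partners at B3LYP-D3(BJ)/def2-SVP in the gas phase. Beside it stands a barrier of 26.6 kcal/mol in electronic energy above the complex of the two partners at ωB97M-V/def2-TZVP//B3LYP-D3(BJ)/def2-SVP in the gas phase.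

How far have the forming bonds come at the transition state? The two forming bonds have made 41% of their change in bond order at the transition state, on average: by that measure (under 40% early, over 60% late) it is central; where it lies on the way, in per cent of the stretch, is another measure. Along the path the bonds change in one stage.

Attention turns once more to the pairs C5 and C6, and C4 and C7. 97% into the stretch of the path in which the bonds change, the electronic energy at B3LYP-D3(BJ)/def2-SVP in the gas phase stands at 5.7 kcal/mol below the complex of the two partners; C5-C6 is 1.73 Å long (bond order 0.86), C4-C7 is 1.62 Å long (0.92). The point at 97% of that stretch is not the path's end: its energy stands 8.2 kcal/mol above the minimum at the product end of the path. For the whole step the calculation finds a reaction energy of -13.9 kcal/mol in electronic energy between the minima at the two ends of the path at B3LYP-D3(BJ)/def2-SVP in the gas phase. This step's reaction energy is better taken from ωB97M-V/def2-TZVP, which on the same geometries gives -22.6 kcal/mol.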